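In `CC(C)(C)O[C:3]1=[C:6](C#N)[C@H:1]2O[C@@H:9]1[CH:5]=[CH:2]2>>CC(C)(C)O[c:3]1[c:6](C#N)[cH:1]o[cH:9]1.[CH:2]#[CH:5]`, which bonds have to be made and broken, and what sits at each reacting atom?

As drawn, from left to right, this step is a retro-Diels-Alder loss of an alkyne from a 7-oxanorbornadiene to a furan.

Start with the two bonds that break, C1-C2 and C9-C5. Each joins a bridgehead carbon to a carbon of the unsubstituted alkene. No pair of atoms that is unbonded in the reactant becomes bonded, and the remaining changes are changes of bond order. C1-C6, a single bond in the reactant, rises to a double bond, and C3-C9 rises to a double bond as well. C6-C3, the double bond that carries the substituents, drops to a single bond. C5-C2, the other double bond, rises to a triple bond.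

Now look at what carries these bonds. In `CC(C)(C)O[C:3]1=[C:6](C#N)[C@@H:1]2[CH:2]=[CH:5][C@H:9]1O2`, the carbons C1, C6, C3, C9, C5 and C2 form a six-membered ring, and one oxygen bridges C1 and C9. Two five-membered rings share that oxygen and both bridgehead carbons. C1 and C9 each bear one hydrogen. C3 bears a tert-butoxy group through its oxygen, and C6 bears a cyano group. C2 and C5 each bear one hydrogen and no substituent. The two carbon-oxygen bonds of the bridge stand on neither list of changes.

New in `CC(C)(C)Oc1cocc1C#N` is the furan ring, built around the former bridging oxygen, with the tert-butoxy and cyano groups on neighbouring ring carbons and a hydrogen on each carbon next to the oxygen. New in `C#C` is the carbon-carbon triple bond of acetylene, which holds the former alkene carbons and their two hydrogens.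

B3LYP-D3(BJ)/def2-SVP, gas phase, for energies, geometries and harmonic frequencies alike; in this class one molecule passes through the saddle point, and both barriers count from the reactant at its lowest located minimum. Zero-point energy is what a molecule's vibrations keep at absolute zero; a barrier takes in its change from starting point to saddle point. A correction of -3.5 kcal/mol leads from 43.4 kcal/mol in electronic energy to 39.9 kcal/mol with zero-point energy. Four in five of 196 counted reactions of the class show a correction from -3.4 kcal/mol to -2.3 kcal/mol, median -2.9 kcal/mol. Among these reactions a correction of -2.9 kcal/mol brought the electronic barrier to the one with zero-point energy, within a margin of 0.6 kcal/mol, in at least four cases in five. What the median correction gives here, 40.5 kcal/mol, misses the computed 39.9 kcal/mol by 0.6 kcal/mol: inside the margin.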